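`FC(F)(F)c1c[n:6][c:8]([N:2]=[N+:5]=[N-:3])s1>>FC(F)(F)c1c[n:6]2[n:3][n:5][n:2][c:8]2s1`

`COc1c[n:6][c:8]([N:2]=[N+:5]=[N-:3])s1>>COc1c[n:6]2[c:8](s1)[n:2][n:5][n:3]2`

The two reactions shown share their class: either one, taken from left to right as drawn, is an azide-tetrazole ring closure.

One group separates the two reactions: the trifluoromethyl member has a trifluoromethyl group on the thiazole ring where the methoxy member has a methoxy group. On the left-hand side of each stands a thiazole, a five-membered ring of sulfur, N6, C8 and two further carbons. An open azide chain is attached to C8: N2, then N5, then N3, drawn with a positive formal charge on N5 and a negative one on N3. On the right-hand side of each stands one neutral compound with two fused five-membered rings and no formal charges. The right-hand side has one new bond, N6-N3, which closes a tetrazole ring of C8, N2, N5, N3 and N6. This ring has C8-N6 in common with the sulfur ring. As drawn, no link between two atoms is gone; the two formal charges are. The changed group sits on the same ring carbon on both sides, the one bonded to sulfur. That carbon is none of the atoms whose bonds change, and it is next to none of them: a ring carbon bearing hydrogen stands between it and N6, and the sulfur stands between it and C8.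

Lower means more negative or less positive, and a lower member is named only where the two differ by more than 1.0 kcal/mol; a reaction energy is, for both members, the difference between the reactant and the product, each at its lowest located minimum, left-hand side subtracted from right-hand side; reactants and products keep the structures optimised at B3LYP-D3(BJ)/def2-SVP, at whichever level their energy is computed; neither the kind of energy nor the medium changes: each number is an electronic reaction energy in the gas phase.

At B3LYP/def2-SVP, 9.6 kcal/mol is computed as the reaction energy of the trifluoromethyl member, 5.6 kcal/mol as that of the methoxy member, so that the methoxy member lies 4.0 kcal/mol lower.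

At B3LYP-D3(BJ)/def2-SVP the trifluoromethyl member shows a reaction energy of 8.6 kcal/mol, the methoxy member one of 4.6 kcal/mol; the two differ by 4.0 kcal/mol, with the methoxy member the lower.

Run the methoxy member's reaction forwards and the trifluoromethyl member's backwards, on paper: the energy of that exchange is the methoxy member's reaction energy less the trifluoromethyl member's.

On going from B3LYP/def2-SVP to B3LYP-D3(BJ)/def2-SVP the reaction energy of the trifluoromethyl member shifts by -1.0 kcal/mol, the one of the methoxy member by -1.0 kcal/mol: the difference stays at -4.0 kcal/mol, the same to the tenth.

In this class, where 447 pairs of 391 reactions are counted, the median sizes are 0.7 kcal/mol for the shift of a reaction energy and 0.1 kcal/mol for the change of a difference; in eight pairs out of ten the change stays at 0.1 kcal/mol or less; ranking is possible at B3LYP/def2-SVP for 166 pairs: at B3LYP-D3(BJ)/def2-SVP the ranking comes out the same in 159, opposite in none, too close to call in 7; this pair is one of the pairs counted for the class.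

Given a further pair from this class, estimate the difference at B3LYP-D3(BJ)/def2-SVP by the one at B3LYP/def2-SVP; eight times out of ten the two lie within 0.1 kcal/mol; the lower member stays the lower in 159 of 166 pairs that can be ranked; a difference changes by 0.1 kcal/mol in the median, a reaction energy on its own shifts by 0.7 kcal/mol: at least twice as much; what is measured is the change of level, not the error of either level.

In this pair the difference is the same to the tenth at both settings, within the rule's 0.1 kcal/mol; the methoxy member stays the lower member, at B3LYP/def2-SVP and at B3LYP-D3(BJ)/def2-SVP.

How often such an estimate holds was counted on some computed cases of the class; for further cases it may hold less often.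

With the geometries unchanged, a better level, ωB97M-V/def2-TZVP, gives reaction energies of +1.8 kcal/mol for the trifluoromethyl member and -2.6 kcal/mol for the methoxy member. Whether the step for the methoxy member is uphill or downhill therefore depends on the level.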